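Notes to self on this one. Start with what the drawing gives. The diazo compound is `CN(C)C(=O)[CH:4]=[N+:3]=[N-:9]` and the terminal alkyne is `COCC[C:1]#[CH:2]`. C4 carries one hydrogen and the dimethylamide group, attached through its carbonyl carbon, and it is bonded to N3, which bears the formal positive charge. N9 is the outer nitrogen, bears the formal negative charge and has no substituent. On the alkyne, C1 carries the chain with the ether oxygen two methylene groups away, and C2 carries just its hydrogen. N3 stands between C4 and N9 in every structure and makes no new bond on either path.

Either end of the diazo unit can reach either alkyne carbon, so there is a fork. One way, drawn as `CN(C)C(=O)[CH:4]=[N+:3]=[N-:9].COCC[C:1]#[CH:2]>>COCC[C:1]1=[CH:2][C@@H:4](C(=O)N(C)C)[N:3]=[N:9]1`, forms C4-C2 and N9-C1 and gives `COCC[C:1]1=[CH:2][C@@H:4](C(=O)N(C)C)[N:3]=[N:9]1`. This is the path named substituted carbon at nitrogen, with C1 bonded to N9. The other way, drawn as `CN(C)C(=O)[CH:4]=[N+:3]=[N-:9].COCC[C:1]#[CH:2]>>COCC[C:1]1=[CH:2][N:9]=[N:3][C@H:4]1C(=O)N(C)C`, forms C4-C1 and N9-C2 and gives `COCC[C:1]1=[CH:2][N:9]=[N:3][C@H:4]1C(=O)N(C)C`. This is the path named substituted carbon at carbon, with C1 bonded to C4. Both products are five-membered rings with two adjacent nitrogens. On both paths C4-N3 drops to a single bond and the alkyne bond C1-C2 drops to a double bond.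

The forecaster reasoned that C4 would be the nucleophilic end of the diazo compound, with the larger share of the filled frontier orbital. It reasoned that N9 would be the slim end. The forecaster thought that C2 would have the larger lobe in the empty orbital of the alkyne and that C1 would be the more encumbered end. The forecaster argued that pairing C4 with C2 would put the large lobe on C4 onto the large lobe on C2. It argued that pairing C4 with C1 would force the two substituted ends into one forming bond. The forecaster expected that the substituted carbon at nitrogen path would have the lower barrier.

Energies are given in electronic energy at ωB97M-V/def2-TZVP//B3LYP-D3(BJ)/def2-SVP in the gas phase and a barrier is counted from the separated molecules, unless something else is named. On the two barriers: the blind forecast that the substituted carbon at nitrogen path would have the lower barrier does not hold: the barrier in electronic energy above the separated molecules at ωB97M-V/def2-TZVP//B3LYP-D3(BJ)/def2-SVP in the gas phase on the substituted carbon at nitrogen path, 20.8 kcal/mol, and that on the substituted carbon at carbon path, 21.5 kcal/mol, are about the same.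

Next, the saddle points themselves. Each has the reacting atoms in a ring of five, and each is s-trans, with the oxygen of the amide carbonyl on the side of its bond to C4 away from C4-N3. Two questions for each: how long are the forming bonds, and how far has each come? By bond order is meant the Wiberg bond order in the IAO basis, at B3LYP-D3(BJ)/def2-SVP.

Pairing C4 with C2 gives lengths of 2.21 Å for C4-C2 and 2.28 Å for N9-C1 at the transition state of the substituted carbon at nitrogen path. Counted by bond order, C4-C2 stands at 30% of its change in bond order, and N9-C1 stands at 24% of its change in bond order.

Pairing C4 with C1 gives lengths of 2.26 Å for C4-C1 and 2.24 Å for N9-C2 at the transition state of the substituted carbon at carbon path. Again by bond order, C4-C1 stands at 30% of its change in bond order, and N9-C2 stands at 26% of its change in bond order. C4-C1 and N9-C2 are about equally far along at the transition state of the substituted carbon at carbon path. For the place along the reaction coordinate, the transition state is early in both paths.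

Back to the energies of these two saddle points: the barrier in electronic energy above the separated molecules at ωB97M-V/def2-TZVP//B3LYP-D3(BJ)/def2-SVP in the gas phase of the substituted carbon at carbon path and that of the substituted carbon at nitrogen path lie 0.7 kcal/mol apart, which counts as about the same. The substituted carbon at nitrogen path and the substituted carbon at carbon path lie too close to name a winner.

The two rings are the next thing to set side by side: the reaction energy in electronic energy between the separate, relaxed molecules of the two sides at ωB97M-V/def2-TZVP//B3LYP-D3(BJ)/def2-SVP in the gas phase on the substituted carbon at nitrogen path, -51.0 kcal/mol, is higher than that on the substituted carbon at carbon path, -52.3 kcal/mol. One more look at the same two saddle points: the barrier in electronic energy above the separated molecules at B3LYP-D3(BJ)/def2-SVP in the gas phase on the substituted carbon at carbon path, 15.7 kcal/mol, is higher than that on the substituted carbon at nitrogen path, 14.1 kcal/mol.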